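At the reactant end of the path no bond has started to change, and the molecule present is the acyl azide `COC(=O)C[C@H](C)C(=O)N=[N+]=[N-]`. The step as drawn, with labels on the reacting atoms, is `COC(=O)C[C@H:4](C)[C:3](=O)[N:9]=[N+:8]=[N-:1]>>COC(=O)C[C@H:4](C)[N:9]=[C:3]=O.[N:8]#[N:1]`. The step drawn here, read from left to right, is a Curtius rearrangement.

The azide group is a chain of three nitrogen atoms, N9, N8 and N1, drawn with two cumulated double bonds, a formal positive charge on N8 and a formal negative charge on N1. N9 is the inner atom of that chain and has a single bond to the carbonyl carbon C3. The three neighbours of C3 are a double-bonded oxygen, N9 and C4. C4 is drawn as a stereocentre and bears one hydrogen, a methyl group, a methylene group and C3. The methylene group carries the methyl ester group, which has no atom among the labelled ones and stands outside the list of changing bonds.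

The right-hand side holds two molecules: the isocyanate `COC(=O)C[C@H:4](C)[N:9]=[C:3]=O` and dinitrogen `[N:8]#[N:1]`. Setting the two sides against each other gives the changes atom by atom. C4-C3 breaks, and C4-N9 forms, so the carbon C4, with its hydrogen, its methyl group and its methylene group, passes from carbon to nitrogen. N9-N8 breaks, and this separates the two outer atoms of the azide chain from the organic fragment. C3-N9 rises to a double bond, which leaves C3 with two double bonds, one to oxygen and one to N9, and with no bond to carbon. N8-N1 rises to a triple bond, and these two atoms leave as the neutral diatomic molecule. The formal charges of N8 and N1 are absent on the right-hand side. Two bonds break, one bond forms and two bonds change in order, and all of these changes belong to the same step, which leads from one reactant to two products.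

A bond's progress is the share made of its change in Wiberg bond order from end to end of the path; the energies, electronic, in the gas phase, at B3LYP-D3(BJ)/def2-SVP, count from the minimum at the reactant end of the path. 35.1 kcal/mol is the barrier, -46.5 kcal/mol the reaction energy. The saddle point has C4-N9 at 2.19 Å (bond order 0.15), C4-C3 at 1.60 Å (bond order 0.76) and N9-N8 at 1.80 Å (bond order 0.48). On the mean the three forming and breaking bonds have come 34% of their way at the saddle point; the 165 steps of its class computed alike show a median of 35%, eight of ten between 33% and 36%: this step lies at the lower edge of that span, within a point of its end. Of these steps the half with a reaction energy of -47.7 kcal/mol or under has its saddle points at a median of 35%, the other half at 35%: within a point of each other: in this class the two halves do not part; this step is of the less downhill half. Its class beside two others computed alike, in the order of their median reaction energies; each gives that median and the median of how far the bonds have come at the saddle points: this step's class, 165 steps: -47.7 kcal/mol, 35%; a 1,3-dipolar cycloaddition of a nitrone to an alkene, 415 steps: -20.9 kcal/mol, 39%; a loss of carbon monoxide from a furan-2,3-dione to an alpha-oxoketene, 158 steps: +18.8 kcal/mol, 69%. A next step of this step's class has 2 points to allow for around the class's median: eight of ten or more of its steps keep within that. This step's barrier is better taken from ωB97M-V/def2-TZVP, which on the same geometries gives 26.8 kcal/mol. For steps of this kind ωB97M-V/def2-TZVP puts the reaction energy about 8 kcal/mol lower than B3LYP-D3(BJ)/def2-SVP does, which would make it about -54 kcal/mol for this step. At ωB97M-V/def2-TZVP the median reaction energy for this step's class would be about -56 kcal/mol in place of -47.7 kcal/mol.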